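Bonds to make and break in `CCC[CH2:3][C:7]Cl>>CCC/[CH:3]=[CH:7]\Cl`: H3-C7 forms and H3-C3 breaks. As drawn, from left to right, this step is a 1,2-shift of hydrogen in a singlet carbene. Left side: an open chain of five carbons ending in the carbene carbon C7, which has two neighbours as drawn, C3 and a chlorine, and carries no hydrogen. C3 is a methylene carbon: it bears H3, a second hydrogen and a propyl chain, and it is bonded to C7. Right side: a chloroalkene of five carbons, with C3 and C7 as its two alkene carbons. C3-C7 rises to a double bond. C7 now bears the chlorine and the former H3; C3 bears its remaining hydrogen and the propyl chain. Worth noting for later: as drawn, the propyl chain and the chlorine stand cis across C3-C7. Electronic energies in the gas phase are used throughout; by reaction energy is meant the difference between the reactant and the product, each at its lowest located minimum; the geometries come from B3LYP-D3(BJ)/def2-SVP and stay the same at both levels. This step's reaction energy reads -62.4 kcal/mol at B3LYP-D3(BJ)/def2-SVP and -60.9 kcal/mol at B3LYP-D3(BJ)/def2-TZVP: the reaction energy shifts by +1.5 kcal/mol. Among the 117 steps counted for this class, the shift has a median of +1.5 kcal/mol, eight of ten from +0.7 kcal/mol to +2.2 kcal/mol; among those counted, this step lies inside that span. On a further step of the class, add 1.5 kcal/mol to its reaction energy at B3LYP-D3(BJ)/def2-SVP to estimate the one at B3LYP-D3(BJ)/def2-TZVP, allowing 0.8 kcal/mol, that span's farthest reach from its median; such a margin covers the move from one level to the other and says nothing of the error left at the second. On this step -62.4 kcal/mol plus 1.5 kcal/mol gives -60.9 kcal/mol, which is the value computed at B3LYP-D3(BJ)/def2-TZVP to the tenth.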